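How close does the methyl radical stand to a ring carbon of the substrate at the transition state?

The step as drawn is `c1(ccc(S(N(c2[cH:6][cH:3]c3nc(c(-c4sccc4)nc3c2)-c2sccc2)S(c2ccc(cc2)C)(=O)=O)(=O)=O)cc1)C.[CH3:2]>>N(S(=O)(=O)c1ccc(C)cc1)(C1[C@@H:6]([CH3:2])[CH:3]c2c(C=1)nc(c(n2)-c1cccs1)-c1cccs1)S(=O)(=O)c1ccc(cc1)C`. What happens here is an addition of a small carbon radical to a carbon of a six-membered aromatic ring.

In the substrate, a six-membered carbon ring is fused to a six-membered ring holding two nitrogen atoms, and that second ring bears two thienyl groups. C6 lies in the carbon ring and carries one hydrogen. One neighbour of C6 is the ring carbon bearing the nitrogen with its two sulfonyl groups; the other neighbour is C3, which also carries one hydrogen. The bond C6-C2 forms, and no bond breaks as drawn. In the product, C6 bears the methyl group and its hydrogen, while C3 carries the unpaired electron. The ring bond C6-C3, aromatic in the reactant, falls to a single bond in the product.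

How long is the forming bond at the saddle point, and how far has the ring bond moved there? The computation yields C6-C2 measuring 2.22 Å at the transition state, against C6-C2 measuring 1.54 Å at the path's end. For the ring bond, the optimised structures have C6-C3 of length 1.36 Å at the path's start, C6-C3 measuring 1.39 Å in the transition state and C6-C3 measuring 1.49 Å at the path's product end.

How high is the barrier to this addition, and where does the step finish? For the energies, the scale is gas-phase free energy (298 K, 1 atm, low modes treated after Grimme), from the separated molecules. OrbMol v2 (a neural network potential) gave both energies and geometries. This addition has a 19.7 kcal/mol barrier. On the product side stands a reaction energy of -8.3 kcal/mol between the isolated, relaxed molecules of the two sides. A single starting conformer stands behind the barrier. The potential aims to copy ωB97M-V with def2-TZVPD. The energy of the separated reactants was raised by four tenths of a kcal/mol, a correction fitted to DFT on related steps.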